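Start with the ring. `O=[C:3]1[CH2:9]/[C:2](=C\OC(F)(F)F)[O:5]1` is a lactone with a four-membered ring. C3 carries the carbonyl oxygen, O5 joins C3 to C2, and C9 is a plain methylene between C3 and C2. C2 also carries an exocyclic double bond to a carbon that bears the trifluoromethoxy group. That group stays on its carbon whichever way the ring opens, and the ring can open in two ways.

One way is the loss of carbon dioxide: `O=[C:3]1[CH2:9]/[C:2](=C\OC(F)(F)F)[O:5]1>>O=[C:3]=[O:5].FC(F)(F)OC=[C:2]=[CH2:9]`. C9-C3 and O5-C2 break, while C9-C2 and C3-O5 each rise to a double bond. Carbon dioxide, `O=C=O`, leaves the allene `C=C=COC(F)(F)F`. The other way is the loss of a ketene: `O=[C:3]1[CH2:9]/[C:2](=C\OC(F)(F)F)[O:5]1>>O=[C:3]=[CH2:9].FC(F)(F)OC=[C:2]=[O:5]`. Here C9-C2 and C3-O5 break, while C9-C3 and O5-C2 each rise to a double bond. The ketene `C=C=O` leaves a second ketene, `O=C=COC(F)(F)F`. The same ring bonds are in play on both paths, and a bond that breaks on one path rises to a double bond on the other.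

The forecaster reasoned that C3-O5 would be the weak single bond of a lactone. The forecaster thought that C9-C2 should be a weakened bond as well, and that nothing would have to rotate against an existing double bond on this path. The forecaster argued that O5-C2 would be harder to break, since the lone pair of O5 should feed into the exocyclic double bond. The forecaster mistakenly held that the allene should gain less from its trifluoromethoxy group than the ketene would, though such an oxygen substituent in fact destabilises a ketene relative to an allene. The stability of carbon dioxide should be felt only past the transition state. The forecaster expected that the loss of a ketene path would have the lower barrier, and that the gap between the barriers would be clear.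

Unless something else is named, an energy here is an electronic energy at ωB97M-V/def2-TZVP on geometries from B3LYP-D3(BJ)/def2-SVP in the gas phase, and a barrier is counted from the reactant at its lowest located minimum. On the order of the two barriers, the blind forecast that the loss of a ketene path would have the lower barrier holds: the barrier in electronic energy above the reactant at its lowest located minimum at ωB97M-V/def2-TZVP//B3LYP-D3(BJ)/def2-SVP in the gas phase on the loss of carbon dioxide path, 56.0 kcal/mol, is higher than that on the loss of a ketene path, 44.4 kcal/mol. The blind forecast of 9.0 kcal/mol for the gap by which the loss of a ketene path would lie below the other, both barriers taken in electronic energy above the reactant at its lowest located minimum at ωB97M-V/def2-TZVP//B3LYP-D3(BJ)/def2-SVP in the gas phase, came out 2.6 kcal/mol too small. The barrier in electronic energy above the reactant at its lowest located minimum at ωB97M-V/def2-TZVP//B3LYP-D3(BJ)/def2-SVP in the gas phase of the loss of a ketene path lies 11.6 kcal/mol below that of the loss of carbon dioxide path, and with that the loss of a ketene path is favoured over the loss of carbon dioxide path, of the paths computed. For a second reading of the same pair, the barrier in electronic energy above the reactant at its lowest located minimum at B3LYP-D3(BJ)/def2-SVP in the gas phase on the loss of carbon dioxide path, 52.3 kcal/mol, is higher than that on the loss of a ketene path, 44.1 kcal/mol. The separated fragments come next: the reaction energy in electronic energy between the separate, relaxed molecules of the two sides at ωB97M-V/def2-TZVP//B3LYP-D3(BJ)/def2-SVP in the gas phase on the loss of carbon dioxide path, 0.9 kcal/mol, is lower than that on the loss of a ketene path, 35.0 kcal/mol.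

What do the two transition states look like? Bond orders are Wiberg bond orders in the IAO basis and charges are IAO charges, at B3LYP-D3(BJ)/def2-SVP. The transition state of the loss of carbon dioxide path is late, and the transition state of the loss of a ketene path is central. How far have the breaking bonds gone? The mean share of their change in bond order that the two breaking bonds have made at the transition state of the loss of carbon dioxide path, 63%, is larger than that at the transition state of the loss of a ketene path, 56%. Do the two bonds of a path move at one pace? The synchronicity at the transition state of the loss of a ketene path, 0.47, is smaller than that at the transition state of the loss of carbon dioxide path, 0.80. Which bond carries the change on each path? At the transition state of the loss of carbon dioxide path, O5-C2 is further along than C9-C3. At the transition state of the loss of a ketene path, C9-C2 is less advanced than C3-O5.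

Now go round the ring atom by atom. At C2, the carbon with the exocyclic double bond, the charge on C2 at the transition state of the loss of a ketene path, 0.27 e, is more positive than that at the transition state of the loss of carbon dioxide path, 0.15 e. At the methylene carbon, the charge on C9 at the transition state of the loss of a ketene path, -0.34 e, is more positive than that at the transition state of the loss of carbon dioxide path, -0.40 e. At the carbonyl carbon, the charge on C3 at the transition state of the loss of a ketene path, 0.58 e, is more negative than that at the transition state of the loss of carbon dioxide path, 0.61 e. Then comes the ring oxygen: the charge on O5 at the transition state of the loss of a ketene path, -0.54 e, is more negative than that at the transition state of the loss of carbon dioxide path, -0.47 e.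

Does the charge on O5 at the transition state go along with the barrier in this pair?

In this pair the lower barrier in electronic energy above the reactant at its lowest located minimum at ωB97M-V/def2-TZVP//B3LYP-D3(BJ)/def2-SVP in the gas phase goes with the more negative charge on O5 at the transition state.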